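Which bonds have to be made and broken in `[CH2:9]=[NH+:2][CH2-:6].CC(=O)OCC[C:1]#[CH:8]>>CC(=O)OCC[C:1]1=[CH:8][CH2:9][NH:2][CH2:6]1`, and what does each molecule become?

As drawn, from left to right, this step is a 1,3-dipolar cycloaddition of an azomethine ylide to an alkyne.

C9-C8 and C6-C1 are the two bonds to be made, and neither is present on the left side of the drawing. No pair of bonded atoms ends up apart. C9-N2 drops to a single bond, and C8-C1 drops to a double bond from the triple bond of the alkyne.

One reactant, `[CH2:9]=[NH+:2][CH2-:6]`, is a three-atom chain of C9, N2 and C6. C9 is a methylene carbon doubly bonded to N2, N2 bears one hydrogen and the formal positive charge, and C6 is a methylene carbon with the formal negative charge. Hydrogen is the one substituent on these three atoms. The other reactant, `CC(=O)OCC[C:1]#[CH:8]`, is an acetate ester whose two-carbon chain ends at the alkyne. C1 is the internal alkyne carbon and holds that chain, while C8 is the terminal alkyne carbon and holds one hydrogen.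

The product, `CC(=O)OCC[C:1]1=[CH:8][CH2:9][NH:2][CH2:6]1`, is one neutral molecule with a ring of five atoms: C1, C8, C9, N2 and C6. N2 is an amine nitrogen there, and C6 has lost its formal charge. The chain stands on C1, the ring carbon joined to C6, and the hydrogen stands on C8, the ring carbon joined to C9.

In this class two molecules become one; everything here is at B3LYP-D3(BJ)/def2-SVP in the gas phase, the geometries and harmonic frequencies too; a reaction energy here is the product side's energy less the reactant side's, taken between the separate, relaxed molecules of the two sides. This step's reaction energy: -83.3 kcal/mol in electronic energy, -77.4 kcal/mol with zero-point energy; the correction is +5.9 kcal/mol. Every vibration keeps some energy even at absolute zero, its zero-point energy; one molecule made from two has more vibrations than the two had together. For the 22,029 computed steps of whatever class in which two molecules become one, the largest with 28 non-hydrogen atoms, around a median of +4.5 kcal/mol, four in five of the corrections lie from +3.4 kcal/mol to +5.6 kcal/mol; so a step of no known class is estimated by its electronic reaction energy plus 4.5 kcal/mol, with 1.1 kcal/mol as the margin. That count is mostly of cycloadditions, though, and a whole class of any kind can lie outside its margin. +4.8 kcal/mol is the median correction of 482 counted steps of this one class; four in five of them lie from +4.2 kcal/mol to +5.8 kcal/mol; the step told here stands over that range. For a further step of the class: add 4.8 kcal/mol to its electronic reaction energy to obtain the one with zero-point energy; margin 1.0 kcal/mol (how far that range reaches from its median); what the margin covers is the correction's spread, not the error of a reaction energy. This step by the coarser rule: -78.8 kcal/mol, against -77.4 kcal/mol from the calculation, a gap of 1.4 kcal/mol, outside that rule's margin of 1.1 kcal/mol. The class's rule on this step: -83.3 kcal/mol plus 4.8 kcal/mol gives -78.5 kcal/mol, 1.1 kcal/mol from the computed -77.4 kcal/mol, outside the class's margin of 1.0 kcal/mol; on this step the class's rule is the closer of the two.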